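`C/[N:6]=[CH:3]/[C:1]([N+](=O)[O-])=[CH:5]\[O:9][C:2](C)=O`

As drawn, the reactant carries an acetyl group on O9 and a methyl group on N6, at the two ends of the five-atom chain O9, C5, C1, C3, N6, with a nitro group on C1 at its centre: `C/[N:6]=[CH:3]/[C:1]([N+](=O)[O-])=[CH:5]\[O:9][C:2](C)=O>>C[N:6](/[CH:3]=[C:1](/[N+](=O)[O-])[CH:5]=[O:9])[C:2](C)=O`. The step drawn here, read from left to right, is a 1,5-shift of an acyl group from oxygen to nitrogen. The reactant is an enol acetate and an imine in one molecule. O9 links the carbonyl carbon C2 to the alkene carbon C5, which bears one hydrogen and is double-bonded to C1. C1 is single-bonded to C3, which also bears one hydrogen and is double-bonded to the imine nitrogen N6. The product is an amide and an aldehyde in one molecule. N6 is now an amide nitrogen, bonded to three carbons: its methyl carbon, C3 and the carbonyl carbon C2. O9 is now the aldehyde oxygen, and C5 the aldehyde carbon. On the product side, N6-C2 is the new bond, and O9-C2 is lost. C3-C1 rises to a double bond, and so does C5-O9. N6-C3 drops to a single bond, and so does C1-C5. All energies are electronic energies in the gas phase; by reaction energy is meant the difference between the reactant and the product, each at its lowest located minimum; only the level of the energy changes: the geometries are those of B3LYP-D3(BJ)/def2-SVP. For this step the calculation gives a reaction energy of -14.1 kcal/mol at B3LYP-D3(BJ)/def2-SVP and of -12.8 kcal/mol at B3LYP-D3(BJ)/def2-TZVP; that is a shift of +1.3 kcal/mol. For this class (156 counted steps), the same change of level shifts the reaction energy by +1.5 kcal/mol in the median, by +0.6 kcal/mol to +2.4 kcal/mol in eight of ten; this step, one of those counted, lies inside that span. For a further step of this class, the reaction energy at B3LYP-D3(BJ)/def2-TZVP is estimated as the one at B3LYP-D3(BJ)/def2-SVP plus 1.5 kcal/mol, allowing 0.9 kcal/mol, as far as that span reaches from the median; it is the shift's spread that the margin measures: how near either level comes to the true value is another matter. This step by the rule: -14.1 kcal/mol plus 1.5 kcal/mol comes to -12.6 kcal/mol; the value computed at B3LYP-D3(BJ)/def2-TZVP is -12.8 kcal/mol, 0.2 kcal/mol away, inside the margin.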